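The bromo member: `O=[C:9]=[CH:4]Br.COC(C[CH:7]=[O:5])OC>>COC(C[C@@H:7]1[C@@H:4](Br)[C:9](=O)[O:5]1)OC`

The methyl member: `C[CH:4]=[C:9]=O.COC(C[CH:7]=[O:5])OC>>COC(C[C@@H:7]1[C@@H:4](C)[C:9](=O)[O:5]1)OC`

One class holds both reactions shown: taken from left to right as drawn, either one is a [2+2] cycloaddition of a ketene with a carbonyl compound to a beta-lactone.

One thing differs between the two drawings: C4 carries a bromine atom in the bromo member and a methyl group in the methyl member. The left-hand side of each reaction has two molecules. One is the ketene, with C4 double-bonded to C9 and C9 double-bonded to an oxygen; C4 also carries a hydrogen and the varied group. The other is the aldehyde, the same in both members: C7 is double-bonded to O5 and carries a hydrogen and a methylene carbon, which leads on to a carbon with two methoxy groups. The right-hand side of each reaction has one molecule, the beta-lactone. It contains a four-membered ring. Going round that ring, the atoms are C4, C9, O5 and C7. Two bonds are new on the right-hand side: C4-C7 forms and C9-O5 forms. Of the double bonds on the left-hand side, C4-C9 drops to a single bond and C7-O5 drops to a single bond. On both sides the varied group sits directly on C4, an atom whose bonds change; on the right-hand side C4 is a ring carbon.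

The level B3LYP-D3(BJ)/def2-SVP and the gas phase are common to the four reaction energies; a difference of 1.0 kcal/mol or less is too close to call; above that, the lower reaction energy is the more negative or less positive one; right-hand side less left-hand side, taken between the separate, relaxed molecules of the two sides: that is either member's reaction energy; neither kind of energy has structures of its own: structures and harmonic frequencies are those of B3LYP-D3(BJ)/def2-SVP; in the free energies the temperature is 298.15 K and each molecule is an ideal gas at 1 atm; where two molecules become one, the free motion of two is traded for vibration in one, and the entropy so lost puts the reaction energy in free energy above the electronic one.

The bromo member's reaction energy in electronic energy amounts to -38.9 kcal/mol, the methyl member's to -35.8 kcal/mol; the difference comes to 3.1 kcal/mol, and the lower value belongs to the bromo member.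

The reaction energies in free energy are -20.5 kcal/mol (the bromo member) and -17.6 kcal/mol (the methyl member): the bromo member is lower in reaction energy by 2.9 kcal/mol.

On paper, the methyl member's reaction forwards and the bromo member's backwards add up to an exchange, whose energy is the methyl member's reaction energy less the bromo member's.

Between electronic energy and free energy the shifts in reaction energy are +18.4 kcal/mol for the bromo member, +18.2 kcal/mol for the methyl member; the difference between the two changes by 0.2 kcal/mol, from +3.1 kcal/mol to +2.9 kcal/mol.

In this class, where 461 pairs of 357 reactions are counted, a reaction energy shifts by 18.1 kcal/mol in the median, a difference by 0.3 kcal/mol (sizes only); eight in ten differences change by 0.7 kcal/mol at most; a lower member is named in electronic energy in 393 pairs; in free energy that member stays lower in 378, gives way in none, and the call is too close in 15; that count includes this pair.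

In the case of one more pair from this class, the difference in electronic energy is kept as the estimate in free energy, with 0.7 kcal/mol either way covering eight cases out of ten; of the 393 ranked pairs the ranking survives in 378; one reaction energy alone shifts by 18.1 kcal/mol in the median, at least double the 0.3 kcal/mol of a difference; the counts compare one setting with the other and give no verdict on the harmonic treatment.

For this pair the rule is off by 0.2 kcal/mol, a miss within the 0.7 kcal/mol that covers eight pairs in ten; in electronic energy as in free energy, the lower reaction energy belongs to the bromo member.

How often such an estimate holds was counted on some computed cases of the class; for further cases it may hold less often.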